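`c1ccc(/[CH:7]=[CH:9]/[CH2:4][O:5][C:6]#[N:1])cc1`

A phenyl ring sits on C7, and C7 is doubly bonded to C9. C9 is singly bonded to C4, a methylene carbon, and C4 carries O5. O5 in turn carries the cyano group, in which C6 is triple-bonded to N1. The whole is a cyanate group on a chain of three carbons, attached through oxygen at C4 with the phenyl ring at the far end, on C7.

What does the reaction make of this? The reaction as drawn is `c1ccc(/[CH:7]=[CH:9]/[CH2:4][O:5][C:6]#[N:1])cc1>>c1ccc([C@H:7]([N:1]=[C:6]=[O:5])[CH:9]=[CH2:4])cc1`. Reactant and product are isomers: no atom comes or goes.

Where does each atom end up? In the product C7 carries the phenyl ring, one hydrogen, N1 and C9. With four different groups on it, C7 is a stereocentre, and the product is drawn as one mirror form. N1 belongs to an isocyanate group, with C6 standing between N1 and O5. C9 is doubly bonded to C4, and C4 is a methylene end with nothing on it but its two hydrogens. The group that was attached through oxygen at one end of the chain is attached through nitrogen at the other.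

Which bonds have to change? One bond forms, N1-C7, and one breaks, O5-C4. Four others change order. C6-O5 rises to a double bond. C4-C9 rises to a double bond. C9-C7 drops to a single bond. N1-C6 goes from triple to double. The carbon chain stays in one piece, and its double bond moves one place along it.

Which atoms take part? Walk along the drawn chain from N1: C6, O5, C4, C9, C7. N1-C7 closes this run of atoms, and at the saddle point the reacting atoms form a ring of six atoms. The phenyl ring takes part in no bond change and stays on C7 throughout.

Energies are electronic, at B3LYP-D3(BJ)/def2-SVP; the barrier is counted from the minimum at the reactant end of the path; each number in a solvent rests on single points at the gas-phase geometries and is set against the gas phase; 0.5 kcal/mol or less counts as about the same.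

The calculation gives this step a barrier of 13.0 kcal/mol in the gas phase.

Acetonitrile lowers the barrier by 2.2 kcal/mol in the conductor-like model and lowers it by 2.4 kcal/mol in SMD.

Toluene lowers the barrier by 1.1 kcal/mol in the conductor-like model and lowers it by 1.1 kcal/mol in SMD.

Acetonitrile leaves the barrier 1.1 kcal/mol below where toluene leaves it, both in the conductor-like model.

By charge is meant the IAO charge.

The labelled atoms are N1, C6 and O5 of the cyanate group and C4, C9 and C7 of the carbon chain, and at them N1-C7 forms, O5-C4 breaks, C6-O5 rises to a double bond, C4-C9 rises to a double bond, C9-C7 drops to a single bond and N1-C6 goes from triple to double.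

The labelled atoms bear 0.24 e more charge, whatever its sign, at the transition state than at the reactant end of the path.

Take the 2,962 steps computed alike whose labelled atoms bear over 0.10 e more charge, signs aside, at the transition state: in every 100 of them acetonitrile in the conductor-like model lowers the barrier in 71, leaves it about the same in 20 and raises it in 9; this step is among the 71 with the lower barrier; in SMD acetonitrile lowers this step's barrier.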